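In `c1(cc(OCC)[c:1]([O-:4])c(c1)Cl)/C=C1\SC(=NC1=O)c1ccc(C)cc1.[Br:2][CH2:5]C=C>>c1(/C=C2\SC(=NC2=O)c2ccc(cc2)C)cc([c:1]([O:4][CH2:5]C=C)c(Cl)c1)OCC.[Br-:2]`, O4-C5 forms and C5-Br2 breaks. The drawing shows an SN2 attack on an alkyl halide by an aryloxide. In the reactants O4 carries a formal negative charge and sits on C1 of the benzene ring, whose neighbouring ring carbons bear the chlorine and the ethoxy group; C5 is the methylene carbon of the allyl bromide and holds Br2. In the products C5 holds O4, and Br2 stands alone as bromide. All of this can be read off the drawings, and none of it says how high the barrier is.

A sceptic wants to know what that word refers to before accepting any figure. Which kind of energy is meant? Which zero is it counted from? The convention has to come before the figures: gas-phase electronic energy is meant, counted from the isolated molecules, unless noted. Both energies and geometries rest on OrbMol v2, which is a neural network potential. With that settled, the step carries a 5.2 kcal/mol barrier in electronic energy above the separate molecules. One initial conformer underlies the barrier.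

Is that all that has to be known? A bare electronic energy holds no vibrations, no heat and no standard state, and the next kind of energy has to bring them in. Its low modes are treated after Grimme: each vibration's entropy lies between that of a harmonic oscillator and that of a free rotor, the softer the vibration the closer to the rotor, while zero-point energy and enthalpy stay harmonic. The barrier from the isolated molecules climbs by 13.6 kcal/mol as free energy (1 atm, 298 K, Grimme's treatment of low modes) replaces electronic energy. The step then carries an 18.8 kcal/mol barrier in free energy above the separate molecules.

That leaves the zero. Two partners offer two of them: the substrate and the allyl bromide apart, or the pair that they form. From the partners' complex the electronic barrier is 11.3 kcal/mol higher than from the separated molecules. Read that way, this step carries a 16.5 kcal/mol barrier in electronic energy above the partners' complex. And with the vibrations counted in as well? There the answer is a 16.7 kcal/mol barrier in free energy above the partners' complex. The potential stands in for ωB97M-V with def2-TZVPD.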